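Which of all the numbers quoted for this step is "the barrier"?

Let us go slowly and begin with the drawing: `C[CH2:3][C@@H:7](CCC#N)[N+:1](C)(C)[O-:2]>>C/[CH:3]=[CH:7]/CCC#N.C[N:1](C)[OH:2]`. C7 carries N1, and N1 bears two methyl groups and the oxygen O2, with a formal positive charge on N1 and a formal negative charge on O2. C7 also carries a chain of two methylene groups that ends in the cyano group. Its neighbour C3 carries a methyl group and H3.

As drawn, from left to right, this step is a Cope elimination.

As drawn, H3-O2 forms, H3-C3 breaks, C7-N1 breaks, and C3-C7 rises to a double bond.

The forecaster reasoned that the open chain could rotate freely enough to bring H3 to O2. It reasoned that O2 would act as a strong internal base. From the structures one would expect the alkyl groups on C3 and C7 to do nothing special, and the cyano group should touch C7-N1 only slightly. The forecaster thought the main price would lie in giving up the strong nitrogen-oxygen interaction, a mistaken premise, since the N1-O2 bond survives in the hydroxylamine. For the overall step the forecaster reasoned that relief of the charge separation and the strong new oxygen-hydrogen bond would outweigh the weaker pi bond. It expected the step to release energy on balance.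

Now to the count itself. The setting, unless another is named: electronic energy, ωB97M-V/def2-TZVP//B3LYP-D3(BJ)/def2-SVP, the gas phase, with a barrier measured from the reactant at its lowest located minimum. On that footing the calculation has a barrier that comes to 28.1 kcal/mol in electronic energy above the reactant at its lowest located minimum at ωB97M-V/def2-TZVP//B3LYP-D3(BJ)/def2-SVP in the gas phase. The blind forecast of 27.0 kcal/mol for the barrier in electronic energy above the reactant at its lowest located minimum at ωB97M-V/def2-TZVP//B3LYP-D3(BJ)/def2-SVP in the gas phase came out 1.1 kcal/mol too low, which counts as a hit.

Now we walk through the kinds of energy. The first correction gives a barrier that comes to 23.7 kcal/mol in electronic energy with zero-point energy above the reactant at its lowest located minimum at ωB97M-V/def2-TZVP//B3LYP-D3(BJ)/def2-SVP in the gas phase. The enthalpy of activation is the heat content of the saddle point minus that of the reactant, with zero-point and thermal energy counted in. That step brings a barrier that comes to 23.9 kcal/mol in enthalpy above the reactant at its lowest located minimum at ωB97M-V/def2-TZVP//B3LYP-D3(BJ)/def2-SVP in the gas phase. Next stands a barrier that comes to 23.3 kcal/mol in free energy (harmonic, 1 atm) above the reactant at its lowest located minimum at ωB97M-V/def2-TZVP//B3LYP-D3(BJ)/def2-SVP in the gas phase. The treatment of the low modes gives a barrier that comes to 23.4 kcal/mol in free energy (low modes after Grimme, 1 atm) above the reactant at its lowest located minimum at ωB97M-V/def2-TZVP//B3LYP-D3(BJ)/def2-SVP in the gas phase. The standard state comes last, with a barrier that comes to 23.3 kcal/mol in free energy (harmonic, 1 M) above the reactant at its lowest located minimum at ωB97M-V/def2-TZVP//B3LYP-D3(BJ)/def2-SVP in the gas phase and a barrier that comes to 23.4 kcal/mol in free energy (low modes after Grimme, 1 M) above the reactant at its lowest located minimum at ωB97M-V/def2-TZVP//B3LYP-D3(BJ)/def2-SVP in the gas phase. For comparison, the barrier, counted from the reactant at its lowest located minimum, falls by 4.8 kcal/mol when free energy (harmonic, 1 atm) takes the place of electronic energy at B3LYP-D3(BJ)/def2-SVP in the gas phase.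

From where is all this counted? The barriers so far start from one and the same zero. A second starting point stands beside it, and from there the path shows a barrier that comes to 23.4 kcal/mol in electronic energy above the minimum at the reactant end of the path at ωB97M-V/def2-TZVP//B3LYP-D3(BJ)/def2-SVP in the gas phase.

Finally, where does the step lead? The path ends with a reaction energy that comes to -5.3 kcal/mol in electronic energy between the minima at the two ends of the path at ωB97M-V/def2-TZVP//B3LYP-D3(BJ)/def2-SVP in the gas phase. Its counterpart is a reaction energy that comes to -9.1 kcal/mol in electronic energy between the minima at the two ends of the path at B3LYP-D3(BJ)/def2-SVP in the gas phase. The step also has a reaction energy that comes to 4.9 kcal/mol in electronic energy between the separate, relaxed molecules of the two sides at ωB97M-V/def2-TZVP//B3LYP-D3(BJ)/def2-SVP in the gas phase. The blind forecast of -6.0 kcal/mol for the reaction energy in electronic energy between the separate, relaxed molecules of the two sides at ωB97M-V/def2-TZVP//B3LYP-D3(BJ)/def2-SVP in the gas phase came out 10.9 kcal/mol too low.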